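`CC(C)C[CH2:4][C:3](=O)[CH:1]=[N+:7]=[N-:8]`

The bonds to deal with can be named straight away: C4-C1 has to be made, and C4-C3 and C1-N7 have to be broken, in this reaction: `CC(C)C[CH2:4][C:3](=O)[CH:1]=[N+:7]=[N-:8]>>CC(C)C[CH2:4][CH:1]=[C:3]=O.[N:7]#[N:8]`. The step drawn here, read from left to right, is a Wolff rearrangement.

The reactant is a diazo ketone, an open chain with no ring in it. At one end of the chain stands the diazo group, bound to C1 through N7. As drawn, N7 carries the formal plus charge, N8 carries the formal minus charge, and a double bond joins the two. C1 bears one hydrogen and is joined on its other side to C3, the carbonyl carbon. C3 carries the oxygen and has two carbon neighbours, C1 and C4. C4 is the methylene end of an isopentyl group, which runs on through a second methylene group to a carbon bearing two methyl groups. No bond past C4 is among those that change, and C4 keeps both of its hydrogens.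

C4-C1 forms and C4-C3 breaks, so the isopentyl group passes from C3 to the neighbouring carbon. C1-N7 breaks, and the two nitrogen atoms leave as a neutral nitrogen molecule, `[N:7]#[N:8]`, in which N7 and N8 share a triple bond. C3-C1 rises to a double bond. The carbon-oxygen double bond is drawn on both sides of the arrow. The organic product, `CC(C)C[CH2:4][CH:1]=[C:3]=O`, is a ketene: C1 now bears the isopentyl group and its one hydrogen, and C3 bears the oxygen and no other substituent.

Geometries from B3LYP-D3(BJ)/def2-SVP; on them electronic energies in the gas phase, barriers from the reactant at its lowest located minimum. This step's barrier reads 37.9 kcal/mol at M06-2X/def2-TZVP and 34.2 kcal/mol at ωB97M-V/def2-TZVP, a move by -3.7 kcal/mol. For that change the class's median is -4.0 kcal/mol over 97 steps computed alike; eight of ten lie between -4.3 kcal/mol and -3.7 kcal/mol; this step lies at the upper edge of that span. For a next step of this class computed alike: add the class's median to the barrier at M06-2X/def2-TZVP and allow for 0.3 kcal/mol: so near the sum came to the barrier at ωB97M-V/def2-TZVP in eight of ten or more of these steps. Held against this step: the sum, 33.9 kcal/mol, lies 0.3 kcal/mol from the barrier at ωB97M-V/def2-TZVP, 34.2 kcal/mol: inside the allowance.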